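The forecaster's first thought on seeing `C12(CNC1)CC[N:2]2C[C@@H]1[C@H]([C@H]([C@@H](O1)n1c2ncnc(N)c2nc1)O)O.C[CH2:8][Br:9]>>C[CH2:8][N@@+:2]1(C[C@H]2O[C@@H](n3cnc4c(N)ncnc43)[C@H](O)[C@@H]2O)CCC12CNC2.[Br-:9]` was about charge. In kind, the step is a displacement of halide from an alkyl halide by a tertiary amine. I read the drawing for myself now. N2 carries three carbons: a ring methylene, the spiro carbon and the methylene outside the ring. N2 sits in a four-membered ring. C8 is the methylene of the bromoethane, and it bears a methyl group and Br9. N2-C8 forms. C8-Br9 breaks. The left side shows two neutral molecules. The right side shows a cation and a bromide anion.

Now I retell the forecaster's reasoning, one step at a time. The forecaster reasoned that only the two partners could steady this separation of charge. It concluded that the transition state should be late. The forecaster thought that substantial ionic character would be needed before the energy turned over. The forecaster expected the four-membered ring to tie back the groups on N2 and expose the lone pair. It also expected that ring to make the lone pair a slightly weaker donor. The forecaster argued that the methyl group on C8 would raise the barrier. The forecaster reasoned that the hydroxyl groups and the free secondary amine might reach the departing bromide. Those contacts should lower the barrier, the forecaster argued. The forecaster pictured the carbon-bromine bond as well stretched at the transition state. It pictured the new nitrogen-carbon bond as fairly advanced there.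

That is the forecast. I commit to it and turn to the calculation.

Behind both energies and geometries stands OrbMol v2, which is a neural network potential. Numbers mean gas-phase electronic energy, measured from the isolated molecules, unless noted.

First question: how high is the climb? The calculation finds a 25.6 kcal/mol barrier. The blind forecast of 18.0 kcal/mol for the barrier turned out 7.6 kcal/mol too low. The path began from one initial conformer.

Next question: what does the saddle point look like? I begin with the angle, and I find N2-C8-Br9 at 157° in the transition state. The charges and the Wiberg bond orders come from GFN2-xTB. I write down a bond order of 0.50 for C8-Br9 in the transition structure and a bond order of 0.36 for N2-C8.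

Now the lengths, one bond at a time. The breaking bond comes first, with C8-Br9 measuring 1.96 Å in the path's first minimum. Beside it I set a C8-Br9 distance of 2.56 Å in the transition structure. The forecast of 2.50 Å for C8-Br9 was 0.06 Å too short.

The forming bond is the last item. Its reference is an N2-C8 distance of 1.52 Å in the path's last minimum. Beside it I set an N2-C8 distance of 1.98 Å at the saddle. The forecast of 2.08 Å for N2-C8 ended up 0.10 Å too long. The potential imitates ωB97M-V in def2-TZVPD.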